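`O=C1CC[N+:1](=[CH2:7])[N-:4]1.C1CC1[CH:8]=[CH2:5]>>O=C1CC[N:1]2[CH2:7][C@H:8](C3CC3)[CH2:5][N:4]12`

`O=C1CC[N+:1](=[CH2:7])[N-:4]1.C=CC[CH:8]=[CH2:5]>>C=CC[C@H:8]1[CH2:7][N:1]2CCC(=O)[N:4]2[CH2:5]1`

Read from left to right, both reactions drawn here are of one class: each is a 1,3-dipolar cycloaddition of an azomethine imine to an alkene.

The cyclopropyl member and the allyl member start from the same azomethine imine. That molecule is a five-membered ring holding a carbonyl group, two methylene groups and two adjacent nitrogens. N1 carries the positive charge and a double bond out of the ring to the methylene carbon C7; N4 carries the negative charge and is bonded to the carbonyl carbon. The alkene in each case has a terminal methylene carbon, C5, double-bonded to C8. Two bonds form: C7-C8 and N4-C5. C7-N1 drops to a single bond, and so does C8-C5. No bond breaks outright. The one change between the members is the group on C8, which is one end of the new bond C7-C8: a cyclopropyl group in the cyclopropyl member, an allyl group in the allyl member. Both groups come through unchanged as drawn, the three carbons of the cyclopropyl ring and the terminal double bond of the allyl group alike. Each product is neutral: two five-membered rings sharing a nitrogen-nitrogen bond, with the carbonyl group kept and the varied group on a ring carbon.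

For either member a barrier is the height above the separated molecules; all barriers here are electronic energies in the gas phase; gaps of 1.0 kcal/mol or less are left uncalled; the energies at both levels rest on the geometries optimised at B3LYP-D3(BJ)/def2-SVP.

The cyclopropyl member's barrier stands at 7.7 kcal/mol and the allyl member's at 6.2 kcal/mol at B3LYP-D3(BJ)/def2-SVP; the allyl member's is the lower by 1.5 kcal/mol.

At ωB97M-V/def2-TZVP the calculation gives 12.2 kcal/mol for the cyclopropyl member and 11.2 kcal/mol for the allyl member, a gap of 1.0 kcal/mol: too close to call.

The barriers move by +4.5 kcal/mol for the cyclopropyl member and by +5.0 kcal/mol for the allyl member between B3LYP-D3(BJ)/def2-SVP and ωB97M-V/def2-TZVP; the gap, the allyl member's barrier less the cyclopropyl member's, goes from -1.5 kcal/mol to -1.0 kcal/mol: a move of 0.5 kcal/mol.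

Taking the counted pairs of the class together, 105 pairs of 134 reactions, a gap moves by 0.4 kcal/mol in the median where a barrier moves by 5.4 kcal/mol (sizes alone), and by 0.9 kcal/mol or less in eight pairs of ten; the order that is called at B3LYP-D3(BJ)/def2-SVP, in 79 pairs, stands at ωB97M-V/def2-TZVP in 70, is turned round in 1 and is too close to call in 8; this pair is one of those counted.

Should a further pair of this class come up, the gap at ωB97M-V/def2-TZVP is usually found within 0.9 kcal/mol of the gap at B3LYP-D3(BJ)/def2-SVP; a barrier by itself moves by 5.4 kcal/mol in the median, at least twice as far as a gap (0.4 kcal/mol); none of these numbers says how accurate either level is.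

This pair's own move of the gap, 0.5 kcal/mol, lies within the 0.9 kcal/mol that covers eight cases of ten; the allyl member has the lower barrier at B3LYP-D3(BJ)/def2-SVP; at ωB97M-V/def2-TZVP the two are too close to call.

How often such an estimate holds was counted on some computed cases of the class; for further cases it may hold less often.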